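Start with what you can read off the drawing. In the ring of `O=c1o[cH:2][cH:1][cH:6][c:9]1C(F)(F)F`, C2 carries one hydrogen and is bonded to the ring oxygen, while C9 carries the trifluoromethyl group and stands next to the ring carbonyl carbon. In `CC(=O)[C:8]#[CH:4]`, C4 is the alkyne carbon that keeps its hydrogen, and C8 carries the acetyl group. Here is the whole step: `O=c1o[cH:2][cH:1][cH:6][c:9]1C(F)(F)F.CC(=O)[C:8]#[CH:4]>>CC(=O)[C:8]1=[CH:4][C@H:2]2OC(=O)[C@:9]1(C(F)(F)F)[CH:6]=[CH:1]2`. As drawn, from left to right, this step is a Diels-Alder reaction of a 2-pyrone with an alkyne. On the right-hand side you find two new bonds, C2-C4 and C9-C8. C6 and C1 are joined by a double bond on that side, and so are C8 and C4.

What would a forecaster make of these structures, with no calculation at hand? The forecaster reasoned that both bonds would close through a single transition state, in one stage and with no intermediate. The forecaster expected the acetyl group on C8 to make C4 the electrophilic end of the alkyne. It reasoned that the ring oxygen and the lone hydrogen on C2 would make C2 the more nucleophilic and more accessible end of the ring, but it was mistaken about the polarity: the ring oxygen donates toward the far end, C9, and C2 is the electrophilic end. On the forecaster's mistaken premise, the trifluoromethyl group on C9 and the acetyl group on C8 should leave that other pairing electronically mismatched. The forecaster concluded that C2-C4 would change before C9-C8. The forecaster judged both partners electron-poor, and it reasoned that the barrier would also have to pay for a bicyclic lactone bridge. The forecaster expected a central transition state.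

Now follow the reaction along its path. The level is B3LYP-D3(BJ)/def2-SVP in the gas phase and the energies are given in electronic energy, unless something else is named; a barrier is counted from the complex of the two partners. The bond orders are of Wiberg's kind, in the IAO basis. Put your finger on C9-C8 and C2-C4: at 26% of the stretch of the path in which the bonds change the electronic energy at B3LYP-D3(BJ)/def2-SVP in the gas phase is 23.0 kcal/mol above the complex of the two partners, with C9-C8 at 2.64 Å (bond order 0.14), C2-C4 at 2.10 Å (0.32).

Where does the transition state lie? The transition state lies at 33% of the stretch of the path in which the bonds change. The blind forecast that the transition state would be central does not hold: the two forming bonds have made 34% of their change in bond order at the transition state, on average: by that measure (under 40% early, over 60% late) it is early; where it lies on the way, in per cent of the stretch, is another measure.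

How high is the climb to it? The calculation gives a 28.2 kcal/mol barrier in electronic energy above the complex of the two partners at ωB97M-V/def2-TZVP//B3LYP-D3(BJ)/def2-SVP in the gas phase. Beside it stands a 24.3 kcal/mol barrier in electronic energy above the complex of the two partners at B3LYP-D3(BJ)/def2-SVP in the gas phase. The blind forecast of 24.0 kcal/mol for the barrier in electronic energy above the complex of the two partners at B3LYP-D3(BJ)/def2-SVP in the gas phase came out 0.3 kcal/mol too low, which counts as a hit.

Do the two bonds change together or one after the other? The blind forecast that C2-C4 would change before C9-C8 along the path holds: along the path C9-C8 lags behind C2-C4. C2-C4 is half changed at 35% of the stretch of the path in which the bonds change, and C9-C8 is half changed at 58% of that stretch.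

And the shape of the path? The blind forecast that the path would run in one stage holds: along the path the bonds change in one stage.

Now look again at C9-C8 and C2-C4: at 76% of the stretch of the path in which the bonds change the electronic energy at B3LYP-D3(BJ)/def2-SVP in the gas phase is 3.1 kcal/mol above the complex of the two partners, with C9-C8 at 2.03 Å (bond order 0.68), C2-C4 at 1.56 Å (0.93). At 76% of that stretch the path is not yet at its end: the energy there lies 30.0 kcal/mol above the minimum at the product end of the path. The step as a whole has a -26.9 kcal/mol reaction energy in electronic energy between the minima at the two ends of the path at B3LYP-D3(BJ)/def2-SVP in the gas phase.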